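The bond to be made in `CC(=O)C1(C)CC[C:9](=[O+:8][O-:3])CC1>>CC(=O)[C@]1(C)CC[C@@:9]2(CC1)[O:8][O:3]2` is C9-O3, and C9-O8 drops to a single bond. The reactant contains a six-membered carbon ring. One member of that ring is C9, which carries O8; O8 bears a formal positive charge and is joined to O3, which bears a formal negative charge. Across the ring from C9, a ring carbon carries a methyl group and an acetyl group, and neither group takes part in the change as drawn. In the product the formal charges are gone and O3 is bonded to C9. The product keeps the six-membered ring and gains a three-membered ring of one carbon and two oxygens, joined to it at a spiro centre. The step drawn here, read from left to right, is a closure of a carbonyl oxide to a dioxirane.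

How high is the barrier of this closure? And how far does the number depend on what is called the barrier: which kind of energy, which level of theory, which medium? To fix the reference, what follows is electronic energy at ωB97M-V/def2-TZVP on geometries from B3LYP-D3(BJ)/def2-SVP in the gas phase, with each barrier counted from the reactant at its lowest located minimum, wherever nothing else is named. The closure has a barrier of 21.9 kcal/mol in electronic energy above the reactant at its lowest located minimum at ωB97M-V/def2-TZVP//B3LYP-D3(BJ)/def2-SVP in the gas phase.

Zero-point energy comes in next, and the closure has a barrier of 21.3 kcal/mol in electronic energy with zero-point energy above the reactant at its lowest located minimum at ωB97M-V/def2-TZVP//B3LYP-D3(BJ)/def2-SVP in the gas phase. Enthalpy is the next kind of energy, with a barrier of 20.9 kcal/mol in enthalpy above the reactant at its lowest located minimum at ωB97M-V/def2-TZVP//B3LYP-D3(BJ)/def2-SVP in the gas phase.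

The free energy of activation is the difference in Gibbs free energy between the saddle point and the reactant, the quantity that enters a rate constant through transition state theory. For this closure the calculation finds a barrier of 22.3 kcal/mol in free energy (harmonic, 1 atm) above the reactant at its lowest located minimum at ωB97M-V/def2-TZVP//B3LYP-D3(BJ)/def2-SVP in the gas phase. The treatment of low modes is the next choice, and the scheme after Grimme gives a barrier of 21.9 kcal/mol in free energy (low modes after Grimme, 1 atm) above the reactant at its lowest located minimum at ωB97M-V/def2-TZVP//B3LYP-D3(BJ)/def2-SVP in the gas phase. The standard state remains, and the harmonic treatment gives a barrier of 22.3 kcal/mol in free energy (harmonic, 1 M) above the reactant at its lowest located minimum at ωB97M-V/def2-TZVP//B3LYP-D3(BJ)/def2-SVP in the gas phase.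

The geometries now stay as they are while the energy is evaluated anew. On the geometries optimised at B3LYP-D3(BJ)/def2-SVP, the saddle point's and those of the minima on both sides, the barrier in electronic energy above the reactant at its lowest located minimum in the gas phase comes to 24.4 kcal/mol at B3LYP-D3(BJ)/def2-SVP, 24.5 kcal/mol at M06-2X/6-311+G(d,p), 24.0 kcal/mol at M06-2X/6-31G(d) and 21.9 kcal/mol at ωB97M-V/def2-TZVP. Measured against the level of the geometries, from B3LYP-D3(BJ)/def2-SVP to M06-2X/6-311+G(d,p)//B3LYP-D3(BJ)/def2-SVP the barrier, counted from the reactant at its lowest located minimum, moves by 0.1 kcal/mol: the two values count as about the same; both barriers are in electronic energy in the gas phase.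

Last comes the surrounding medium: how does the barrier respond to a continuum? The barrier, counted from the reactant at its lowest located minimum, moves by 0.0 kcal/mol on the way from the gas phase into the SMD (solvation model based on density) continuum model of acetonitrile, at B3LYP-D3(BJ)/def2-SVP, in electronic energy: the two values count as about the same. The barrier, counted from the reactant at its lowest located minimum, moves by 0.1 kcal/mol on the way from the gas phase into the SMD (solvation model based on density) continuum model of toluene, at B3LYP-D3(BJ)/def2-SVP, in electronic energy: the two values count as about the same.

Where does the step lead? The closure has a reaction energy of -16.9 kcal/mol in electronic energy between the minima at the two ends of the path at B3LYP-D3(BJ)/def2-SVP in the gas phase. The path shows a reaction energy of -21.4 kcal/mol in electronic energy between the minima at the two ends of the path at ωB97M-V/def2-TZVP//B3LYP-D3(BJ)/def2-SVP in the gas phase.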